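`CC(C)[C:3](=[CH2:1])[CH2:4][B-:5](F)(F)[N+:8](C)=[CH2:7]>>CC(C)[C:3]([CH2:1][CH2:7][N:8](C)[B:5](F)F)=[CH2:4]`

`C[N+:8]([B-:5](F)(F)[CH2:4][C:3](c1cccc(C#N)c1)=[CH2:1])=[CH2:7]>>C[N:8]([B:5](F)F)[CH2:7][CH2:1][C:3](c1cccc(C#N)c1)=[CH2:4]`

The pair shown is made of two reactions of a single class: each time, from left to right as drawn, a transfer of the allyl group from boron to the imine carbon within the adduct of an allylborane with an imine, over a ring of six, giving an aminoborane.

The single change between the two structures is the group on C3: an isopropyl group in the isopropyl member, a 3-cyanophenyl group in the 3-cyanophenyl member. On the left-hand side of each reaction stands one molecule, in which B5 carries two fluorine atoms and C4 and is bonded to N8. N8 carries a methyl group and a double bond to the methylene carbon C7, with a formal positive charge on N8 and a formal negative charge on B5. C3 is joined to C4 and, by a double bond, to the methylene carbon C1. On the right-hand side stands again one molecule, and it has no formal charges. The new bond is C1-C7. C4-B5 is lost, so B5 has three neighbours: its two fluorine atoms and N8. N8-C7 drops to a single bond, C1-C3 drops to a single bond, and C3-C4 rises to a double bond, with C4 as a terminal methylene carbon. The changed group sits on C3 on both sides, directly on an atom whose bonds change. The isopropyl group is joined to C3 through its methine carbon, the 3-cyanophenyl group through a ring carbon. Three ring carbons lie between C3 and the cyano group, which stands further off from the atoms whose bonds change.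

Only the level changes; the reaction energies stay electronic and in the gas phase; for both members the reaction energy is taken between the reactant and the product, each at its lowest located minimum, right-hand side less left-hand side; structures are not part of the comparison: reactants and products are those optimised at B3LYP-D3(BJ)/def2-SVP for both levels; two reaction energies within 1.0 kcal/mol of each other are too close to call; otherwise the more negative one is named as the lower.

At B3LYP-D3(BJ)/def2-SVP the isopropyl member shows a reaction energy of -26.5 kcal/mol, the 3-cyanophenyl member one of -24.0 kcal/mol, so that the isopropyl member lies 2.5 kcal/mol lower.

The isopropyl member has a reaction energy of -26.5 kcal/mol at ωB97M-V/def2-TZVP, the 3-cyanophenyl member one of -23.8 kcal/mol: a difference of 2.7 kcal/mol, and the isopropyl member lies lower.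

The 3-cyanophenyl member's reaction energy less the isopropyl member's equals the energy of an exchange on paper, in which the 3-cyanophenyl member's reaction runs forwards and the isopropyl member's backwards.

The step from B3LYP-D3(BJ)/def2-SVP to ωB97M-V/def2-TZVP changes the reaction energy of the isopropyl member by 0.0 kcal/mol and that of the 3-cyanophenyl member by +0.2 kcal/mol; with its sign, the difference is +2.5 kcal/mol before and +2.7 kcal/mol after the change, 0.2 kcal/mol apart.

From 134 reactions of this class 182 pairs were formed and counted: this change of level shifts a reaction energy by 0.6 kcal/mol and the difference within a pair by 0.6 kcal/mol, median sizes; in eight pairs out of ten the difference changes by at most 1.0 kcal/mol; for the 102 pairs that can be ranked at B3LYP-D3(BJ)/def2-SVP, the ranking at ωB97M-V/def2-TZVP is the same in 89, reversed in none and too close to call in 13; the pairs counted for the class include this pair.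

Given a further pair from this class, take the difference at ωB97M-V/def2-TZVP to be its value at B3LYP-D3(BJ)/def2-SVP: within 1.0 kcal/mol of that value eight times out of ten; the ranking is kept in 89 of 102 ranked pairs; in this class one reaction energy alone shifts no more than a difference changes: 0.6 kcal/mol against 0.6 kcal/mol in the median; the counts compare one setting with the other and give no verdict on either level.

For this pair the rule is off by 0.2 kcal/mol, a miss within the 1.0 kcal/mol that covers eight pairs in ten; the isopropyl member stays the lower member, at B3LYP-D3(BJ)/def2-SVP and at ωB97M-V/def2-TZVP.

How often such an estimate holds was counted on some computed cases of the class; for further cases it may hold less often.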